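Which way round does this ylide add to the fluorinated alkyne, and what do the two orientations look like at their transition states?

Let us begin with what the drawings themselves tell us. One partner is `C/[N+:1]([CH2-:9])=[CH:4]\c1ccc([N+](=O)[O-])cc1`. N1 carries a methyl group and a formal positive charge. On one side of it sits C9, a bare methylene end with a formal negative charge; on the other side sits C4, joined to N1 by a double bond and bearing a para-nitrophenyl ring. The other partner is `FC(F)[C:7]#[CH:8]`. Its triple bond joins C7, which bears the difluoromethyl group, to C8, which bears a hydrogen and nothing else. So each partner has two different ends, and the ends of one can meet the ends of the other in two ways.

Here is one way: `C/[N+:1]([CH2-:9])=[CH:4]\c1ccc([N+](=O)[O-])cc1.FC(F)[C:7]#[CH:8]>>C[N:1]1[CH2:9][C:7](C(F)F)=[CH:8][C@H:4]1c1ccc([N+](=O)[O-])cc1`. C4-C8 forms and C9-C7 forms, and this path goes by the name substituted carbon at unsubstituted carbon. The difluoromethyl group ends up on the ring carbon next to C9. Here is the other way: `C/[N+:1]([CH2-:9])=[CH:4]\c1ccc([N+](=O)[O-])cc1.FC(F)[C:7]#[CH:8]>>C[N:1]1[CH2:9][CH:8]=[C:7](C(F)F)[C@@H:4]1c1ccc([N+](=O)[O-])cc1`. Now C4-C7 forms and C9-C8 forms, and the name is substituted carbon at substituted carbon. The difluoromethyl group ends up on the ring carbon next to C4, the one bearing the aryl ring. Each product holds a ring of five atoms, and in each a double bond now joins C7 and C8 inside that ring, while the double bond between N1 and C4 has become a single bond.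

What could one say from the structures alone? The forecaster reasoned that the aryl and nitro groups would pull density away from C4 and would leave the largest share of the electron-rich orbital on C9. It reasoned that the difluoromethyl group would place the larger lobe of the alkyne's empty orbital on C8. The forecaster expected that the best orbital match would join C9 to C8. The forecaster judged that the nearness of the two substituents and the moderate pull of the difluoromethyl group would shrink this preference and would leave it in place. The forecaster expected that the substituted carbon at substituted carbon path would have the lower barrier.

Unless something else is named, an energy here is an electronic energy at ωB97M-V/def2-TZVP on geometries from B3LYP-D3(BJ)/def2-SVP in the gas phase and a barrier is counted from the separated molecules. Now the two barriers as computed. The blind forecast that the substituted carbon at substituted carbon path would have the lower barrier does not hold: the barrier in electronic energy above the separated molecules at ωB97M-V/def2-TZVP//B3LYP-D3(BJ)/def2-SVP in the gas phase on the substituted carbon at substituted carbon path, -3.8 kcal/mol, and that on the substituted carbon at unsubstituted carbon path, -3.6 kcal/mol, are about the same. Read as one gap, the barrier in electronic energy above the separated molecules at ωB97M-V/def2-TZVP//B3LYP-D3(BJ)/def2-SVP in the gas phase of the substituted carbon at unsubstituted carbon path and that of the substituted carbon at substituted carbon path lie 0.2 kcal/mol apart, which counts as about the same. The substituted carbon at substituted carbon path and the substituted carbon at unsubstituted carbon path lie too close to name a winner.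

The two ring products can be set side by side in the same way. The reaction energy in electronic energy between the separate, relaxed molecules of the two sides at ωB97M-V/def2-TZVP//B3LYP-D3(BJ)/def2-SVP in the gas phase on the substituted carbon at substituted carbon path, -92.8 kcal/mol, and that on the substituted carbon at unsubstituted carbon path, -92.3 kcal/mol, are about the same.

Next we go inside the two transition states, and for that we need bond orders and charges. Here, the bond orders are of Wiberg's kind, in the IAO basis and the charges are IAO charges, at B3LYP-D3(BJ)/def2-SVP. On the position along the path, the transition state is early in both paths. Now the forming bonds and the two ends of the ylide. The two paths are about the same in the mean share of their change in bond order that the two forming bonds have made, the charge on C4 and the charge on C9, all at the transition state.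

What else can we compare? How evenly do the two forming bonds come along in each path? The synchronicity at the transition state of the substituted carbon at unsubstituted carbon path, 0.97, is larger than that at the transition state of the substituted carbon at substituted carbon path, 0.83. In the calculation, at the transition state of the substituted carbon at unsubstituted carbon path, C9-C7 and C4-C8 are about equally far along.

And the alkyne carbons, where the new bonds arrive? The optimised structure has -0.21 e on C8 at the transition state of the substituted carbon at unsubstituted carbon path and -0.11 e on C7. The other orientation shows -0.20 e on C8 at the transition state of the substituted carbon at substituted carbon path and -0.11 e on C7.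

The geometries came with energies of their own, and one closing comparison uses those. The barrier in electronic energy above the separated molecules at B3LYP-D3(BJ)/def2-SVP in the gas phase on the substituted carbon at substituted carbon path, -5.9 kcal/mol, is lower than that on the substituted carbon at unsubstituted carbon path, -4.8 kcal/mol.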